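`Fc1c(F)c(F)c(/[CH:9]=[CH:8]/[CH2:5][B:6](Cl)Cl)c(F)c1F`

Notes to self on this boron shift. Read the drawing before anything else. B6 carries two chlorines and is bonded to C5, a methylene carbon. C8 links C5 to C9, and C9 carries a pentafluorophenyl ring. The double bond of the reactant is C8-C9, with the ring attached directly to it. The whole step as drawn: `Fc1c(F)c(F)c(/[CH:9]=[CH:8]/[CH2:5][B:6](Cl)Cl)c(F)c1F>>Fc1c(F)c(F)c([C@H:9]([CH:8]=[CH2:5])[B:6](Cl)Cl)c(F)c1F`. As drawn, from left to right, this step is a 1,3-borotropic shift of an allylboron compound. B6-C9 forms and B6-C5 breaks. C5-C8 rises to a double bond and C8-C9 drops to a single bond. In the product, C9 bears boron, the ring and a hydrogen.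

Now the barrier, from the structures alone. The forecaster pictured boron sliding across the three-carbon unit in one motion. The forecaster reasoned that the vacant orbital on boron would overlap with the C9 end as the C5 end let go. The chlorine lone pairs should push density into that empty orbital. That should dampen its electrophilicity and should make the grab at C9 less favourable than for a boron with only alkyl groups. The forecaster concluded that this would push the barrier up.

For the energy of the step, conjugation between the alkene and the ring should stabilize the reactant. The product would give that up. The forecaster judged boron on a secondary benzylic carbon beside the ortho fluorines to be a little worse than boron on a primary carbon. The polarized ring might offer some stabilization at the benzylic position, but the forecaster expected it to fall short of the lost conjugation. The forecaster concluded that the step would be uphill.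

Time for the calculation. Unless something else is named, barriers are counted from the reactant at its lowest located minimum and given in electronic energy, in the gas phase, at ωB97M-V/def2-TZVP//B3LYP-D3(BJ)/def2-SVP. The shift has to cross a barrier that comes to 23.4 kcal/mol above the reactant at its lowest located minimum, in electronic energy at ωB97M-V/def2-TZVP//B3LYP-D3(BJ)/def2-SVP in the gas phase. The blind forecast of 22.0 kcal/mol for the barrier in electronic energy above the reactant at its lowest located minimum at ωB97M-V/def2-TZVP//B3LYP-D3(BJ)/def2-SVP in the gas phase proved 1.4 kcal/mol too low, which counts as a hit.

Next, the level of theory. Across the functionals and basis sets, one set of structures, the saddle point and the minima on both sides as optimised at B3LYP-D3(BJ)/def2-SVP, gives a barrier in electronic energy above the reactant at its lowest located minimum in the gas phase of 26.7 kcal/mol at B3LYP-D3(BJ)/def2-SVP, 29.3 kcal/mol at B3LYP/6-31G(d), 25.0 kcal/mol at ωB97X-D/6-311+G(d,p), 23.5 kcal/mol at ωB97X-D/def2-SVP and 23.4 kcal/mol at ωB97M-V/def2-TZVP. Taking the geometry's own level as reference, from B3LYP-D3(BJ)/def2-SVP to B3LYP/6-31G(d)//B3LYP-D3(BJ)/def2-SVP the barrier, counted from the reactant at its lowest located minimum, rises by 2.6 kcal/mol; both barriers are in electronic energy in the gas phase. Second comparison: from B3LYP-D3(BJ)/def2-SVP to ωB97X-D/6-311+G(d,p)//B3LYP-D3(BJ)/def2-SVP the barrier, counted from the reactant at its lowest located minimum, falls by 1.7 kcal/mol; both barriers are in electronic energy in the gas phase. Third comparison: from B3LYP-D3(BJ)/def2-SVP to ωB97X-D/def2-SVP//B3LYP-D3(BJ)/def2-SVP the barrier, counted from the reactant at its lowest located minimum, falls by 3.2 kcal/mol; both barriers are in electronic energy in the gas phase.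

Continuum solvent comes last. The barrier, counted from the reactant at its lowest located minimum, falls by 2.7 kcal/mol on the way from the gas phase into a conductor-like polarizable continuum model of acetonitrile, at B3LYP-D3(BJ)/def2-SVP, in electronic energy. With the second model of that solvent, the barrier, counted from the reactant at its lowest located minimum, falls by 2.3 kcal/mol on the way from the gas phase into the SMD (solvation model based on density) continuum model of acetonitrile, at B3LYP-D3(BJ)/def2-SVP, in electronic energy. Now the other solvent: the barrier, counted from the reactant at its lowest located minimum, falls by 1.5 kcal/mol on the way from the gas phase into a conductor-like polarizable continuum model of toluene, at B3LYP-D3(BJ)/def2-SVP, in electronic energy. Its second model completes the set: the barrier, counted from the reactant at its lowest located minimum, moves by 0.7 kcal/mol on the way from the gas phase into the SMD (solvation model based on density) continuum model of toluene, at B3LYP-D3(BJ)/def2-SVP, in electronic energy: the two values count as about the same.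

Where does the step lead? The path ends with a reaction energy that comes to 4.8 kcal/mol between the minima at the two ends of the path, in electronic energy at ωB97M-V/def2-TZVP//B3LYP-D3(BJ)/def2-SVP in the gas phase. The same path also carries a reaction energy that comes to 6.4 kcal/mol between the minima at the two ends of the path, in electronic energy at B3LYP-D3(BJ)/def2-SVP in the gas phase. The step comes with a reaction energy that comes to 2.8 kcal/mol between the reactant and the product, each at its lowest located minimum, in electronic energy at ωB97M-V/def2-TZVP//B3LYP-D3(BJ)/def2-SVP in the gas phase. The blind forecast of 4.0 kcal/mol for the reaction energy in electronic energy between the reactant and the product, each at its lowest located minimum at ωB97M-V/def2-TZVP//B3LYP-D3(BJ)/def2-SVP in the gas phase proved 1.2 kcal/mol too high, which counts as a hit.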